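What happens in this step, and how much does its barrier depend on the way it is calculated?

Take the groups off the drawing, starting with the reaction as written: `C[C:8]([N+](=O)[O-])=[CH2:9].FC(F)(F)[C:3](=[O:2])[O:10][OH:5]>>C[C@:8]1([N+](=O)[O-])[CH2:9][O:5]1.FC(F)(F)[C:3]([OH:2])=[O:10]`. The step drawn here, read from left to right, is an epoxidation of an alkene by a peracid (the Prilezhaev reaction).

The alkene, `[CH2:9]=[C:8](C)[N+](=O)[O-]`, carries its double bond between C8 and C9. C9 is a methylene end, with two hydrogens and no other group. C8 bears a methyl group and a nitro group, and the nitrogen of that nitro group, drawn with a positive charge beside one negatively charged oxygen, is bonded directly to C8. The peracid, `[O:2]=[C:3]([O:10][OH:5])C(F)(F)F`, is a chain. C3 bears a trifluoromethyl group, a double bond to O2 and a single bond to O10. O10 is bonded to O5, and O5 bears H5, which makes O5 the outer oxygen of the peroxide link.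

Now the changes. O5 passes from the peracid to the alkene: C9-O5 forms, C8-O5 forms, and C9-C8 drops to a single bond. O5-O10 breaks. O5-H5 breaks as well, and H5-O2 forms, which carries the hydrogen across to the carbonyl oxygen of the peracid. At C3, the bond C3-O2 drops to a single bond and O10-C3 rises to a double bond.

New on the right is a three-membered ring of C8, C9 and O5 in `C[C@:8]1([N+](=O)[O-])[CH2:9][O:5]1`, with the methyl and nitro groups on C8. The other product, `[O:10]=[C:3]([OH:2])C(F)(F)F`, is a carboxylic acid with its hydrogen on O2 and O10 as its carbonyl oxygen.

Both barriers are electronic energies in the gas phase, counted from the separated molecules, on geometries from B3LYP-D3(BJ)/def2-SVP. -3.7 kcal/mol: by so much this step's barrier moves from M06-2X/def2-TZVP, 28.6 kcal/mol, to ωB97M-V/def2-TZVP, 24.9 kcal/mol. Over 176 steps of the class, computed alike, that change has a median of -3.9 kcal/mol; its middle eight tenths run from -4.4 kcal/mol to -3.1 kcal/mol: this step lies inside that span. Add the class's median to a barrier at M06-2X/def2-TZVP: in eight of ten or more of these steps the sum lay within 0.8 kcal/mol of the barrier at ωB97M-V/def2-TZVP; on a next step of the class allow for as much. This step's own sum, 24.7 kcal/mol, misses its barrier at ωB97M-V/def2-TZVP by 0.2 kcal/mol: within the allowance; without the median added the miss is 3.7 kcal/mol; this step is itself among the 176 steps counted.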